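Follow this reaction along its path from the reactants to the product, and state where the transition state lies and how the new bonds change: `Cl[C:5]#[N+:1][N-:8]c1ccccc1.NC(=O)[CH:7]=[CH2:3]>>NC(=O)[C@H:7]1[C:5](Cl)=[N:1][N:8](c2ccccc2)[CH2:3]1`.

Two bonds have to be made, and none has to be broken outright: C5-C7 forms, and N8-C3 forms. One reactant, `Cl[C:5]#[N+:1][N-:8]c1ccccc1`, offers a chain of three atoms, C5, N1 and N8. C5 bears the chlorine, N1 bears the formal positive charge, and N8 bears the formal negative charge and the phenyl ring. The other reactant, `NC(=O)[CH:7]=[CH2:3]`, offers C7 and C3, joined by a double bond. C7 bears the amide group and one hydrogen, and C3 is the methylene end. The two ends of the chain, C5 and N8, take up the two ends of the double bond: C5 goes to C7, and N8 goes to C3. C7-C3 drops to a single bond in the drawn product, and C5-N1 drops from a triple to a double bond. The chlorine stays on C5, the phenyl ring stays on N8, and the amide group stays on C7. The drawn product `NC(=O)[C@@H]1CN(c2ccccc2)N=C1Cl` holds a five-membered ring.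

As drawn, from left to right, this step is a 1,3-dipolar cycloaddition of a nitrile imine to an alkene.

Three things are left open by the drawing: how high the climb is, where the transition state lies, and whether the two new bonds change together or one after the other.

For the energies, unless something else is named, an energy here is an electronic energy at B3LYP-D3(BJ)/def2-SVP in the gas phase, and a barrier is counted from the complex of the two partners. For the bonds, by bond order is meant the Wiberg bond order in the IAO basis, by charge the IAO charge.

The atoms to look at are C5 with C7 and N8 with C3. 26% into the stretch of the path in which the bonds change, the electronic energy at B3LYP-D3(BJ)/def2-SVP in the gas phase stands at 5.1 kcal/mol above the complex of the two partners; C5-C7 is 2.52 Å long (bond order 0.12), N8-C3 is 2.55 Å long (0.12).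

Where on this path does the transition state lie? The transition state comes at 37% of the stretch of the path in which the bonds change.

How high does it stand? The climb to it comes out as a barrier in electronic energy above the complex of the two partners at B3LYP-D3(BJ)/def2-SVP in the gas phase that comes to 5.5 kcal/mol, beside a barrier in electronic energy above the complex of the two partners at ωB97M-V/def2-TZVP//B3LYP-D3(BJ)/def2-SVP in the gas phase that comes to 7.2 kcal/mol.

How far have the bond changes come at this transition state? Judged by how far the bond changes have come at the transition state, 20% on average (under 40% early, over 60% late), the transition state is early; the per cent of the stretch says where it lies on the way, which is another measure.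

Do C5-C7 and N8-C3 change together, or one after the other? Along the path C5-C7 and N8-C3 change together.

At the transition state, which of the two has come further? At the transition state, N8-C3 and C5-C7 are about equally far along. Along the path the bonds change in one stage.

Where does each of them reach half of its change? C5-C7 reaches half of its change at 59% of the stretch of the path in which the bonds change, and N8-C3 reaches half of its change at 59% of that stretch.

The same two bonds, C5-C7 and N8-C3, come up once more. 49% into the stretch of the path in which the bonds change, the electronic energy at B3LYP-D3(BJ)/def2-SVP in the gas phase stands at 4.3 kcal/mol above the complex of the two partners; C5-C7 is 2.24 Å long (bond order 0.33), N8-C3 is 2.27 Å long (0.33). At 49% of that stretch the path is not yet at its end: the energy there lies 66.9 kcal/mol above the minimum at the product end of the path. The calculation finds a reaction energy in electronic energy between the minima at the two ends of the path at B3LYP-D3(BJ)/def2-SVP in the gas phase that comes to -62.6 kcal/mol.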